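`FC(F)(F)[C:1]([CH:9]=[CH2:2])=[CH2:4].CC(=O)/[CH:7]=[CH:3]/Cl`

Six carbon atoms make up the ring in which everything happens: C2, C9, C1 and C4 of the diene `[CH2:2]=[CH:9][C:1](=[CH2:4])C(F)(F)F`, and C7 and C3 of the chloro enone `CC(=O)/[CH:7]=[CH:3]/Cl`. At the saddle point these reacting atoms form a ring of six atoms, with the diene s-cis and the approach exo.

What do the drawn structures demand? C2-C3 forms and C4-C7 forms, two new bonds that tie the methylene ends of the diene to the two alkene carbons of the enone. C2-C9 drops to a single bond, C1-C4 drops to a single bond, and C3-C7 drops to a single bond. C9-C1 rises to a double bond. The trifluoromethyl group stays on C1, the acetyl group on C7 and the chlorine on C3, and the product is the cyclohexene `CC(=O)[C@@H]1CC(C(F)(F)F)=CC[C@H]1Cl`.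

Where do the geometries come from? The saddle point and the minima on both sides were optimised at B3LYP-D3(BJ)/def2-SVP in the gas phase; the other levels are single points on those structures. A word on convention is needed here: what follows is electronic energy at B3LYP-D3(BJ)/def2-SVP in the gas phase wherever nothing else is named, with each barrier counted from the separated molecules.

How high is the climb at the level of the geometries? The optimised structures yield a 9.9 kcal/mol barrier in electronic energy above the separated molecules at B3LYP-D3(BJ)/def2-SVP in the gas phase.

What does the same saddle point cost at the second level, and what at the third? The single points return a 20.8 kcal/mol barrier in electronic energy above the separated molecules at B3LYP/6-31G(d)//B3LYP-D3(BJ)/def2-SVP in the gas phase. In the same way, the calculation finds a 16.0 kcal/mol barrier in electronic energy above the separated molecules at M06-2X/def2-TZVP//B3LYP-D3(BJ)/def2-SVP in the gas phase.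

What does the ring closure give back? At the geometries' own level the step has a reaction energy of -51.3 kcal/mol in electronic energy between the separate, relaxed molecules of the two sides at B3LYP-D3(BJ)/def2-SVP in the gas phase. Next comes a reaction energy of -40.5 kcal/mol in electronic energy between the separate, relaxed molecules of the two sides at B3LYP/6-31G(d)//B3LYP-D3(BJ)/def2-SVP in the gas phase. The third value is a reaction energy of -49.2 kcal/mol in electronic energy between the separate, relaxed molecules of the two sides at M06-2X/def2-TZVP//B3LYP-D3(BJ)/def2-SVP in the gas phase.

How do the barriers stand against that of the geometries' own level? For the second level, in electronic energy in the gas phase, the change from B3LYP-D3(BJ)/def2-SVP to B3LYP/6-31G(d)//B3LYP-D3(BJ)/def2-SVP raises the barrier, counted from the separated molecules, by 10.9 kcal/mol. For the third, in electronic energy in the gas phase, the change from B3LYP-D3(BJ)/def2-SVP to M06-2X/def2-TZVP//B3LYP-D3(BJ)/def2-SVP raises the barrier, counted from the separated molecules, by 6.1 kcal/mol.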